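On both sides of this step the same atoms are joined by the same bonds, both stereocentres keep their configuration, and the fused ring system stays intact. The molecule is `C1c2c(c(C)ccc2)[C@@H:7]([N:5]([C:3](=[O:8])[CH2:1][NH:4]C[C@H](O)C)[CH2:6]1)c1ccccc1`.

The moving bond, C3-N5, links the carbonyl carbon C3, which carries O8, to the ring nitrogen N5. N5 belongs to a six-membered ring fused to a benzene ring that bears a methyl group. Its ring neighbours differ: C7 is a methine carbon carrying a phenyl group and attached to the benzene ring, whereas C6 is a methylene carbon. On its other side, C3 carries the methylene carbon C1, which leads to the amine nitrogen N4. N4 holds the hydrogen H4 and a hydroxypropyl chain. The step is a rotation around the bond from carbon to nitrogen in a tertiary amide.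

The drawing leaves several questions open. Which ring carbon faces O8 at each end? How far does C3-N5 stretch, and does N5 fold on the way? Does the chain on C3 stay still, and does H4 approach N5? What does the passage cost?

The source of structures and energies is a neural network potential, OrbMol v2.

The torsions about the moving bond locate the ring carbons. The dihedral angle O8-C3-N5-C7 is about 5° in the form it leaves, 66° in the transition structure and about 155° in the form it reaches, and the torsion angle O8-C3-N5-C6 is about 175° in the form it leaves, -64° in the transition structure and about 5° in the form it reaches. C7 and C6 trade places: C7 is on the side of O8 in the form it leaves, C6 in the form it reaches. At the saddle point C7 and C6 straddle the carbonyl plane and lean toward O8.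

Next come the bonds at the carbonyl carbon and the geometry at the ring nitrogen. C3-N5 passes from 1.36 Å in the form it leaves to 1.44 Å at the saddle and to 1.38 Å in the form it reaches. The angle sum at N5 moves from 360° through about 340° at the saddle to 352°. C3-O8 runs from 1.22 Å through 1.20 Å at the transition state to 1.22 Å. C3-C1 measures 1.51 Å at the transition state, against 1.52 Å in the form it leaves and 1.52 Å in the form it reaches.

The chain on C3 takes part in the motion. The group joined through C3-C1 turns as well: in the form it leaves the dihedral angle N5-C3-C1-N4 is about 75°, at the transition state -32°, in the form it reaches about -65°. At the saddle point the contact H4···N5 reads 2.2 Å; it is 3.3 Å in the form it leaves and 2.6 Å in the form it reaches.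

The energies come from the same calculation as these geometries. The potential mimics ωB97M-V/def2-TZVPD. The energy scale needs a reference point. Values are gas-phase electronic energy, measured from the first minimum. The passage from the form it leaves to the form it reaches has a barrier of 16.6 kcal/mol. A single starting conformer underlies the barrier. The end lies 3.2 kcal/mol above the start, which leaves a barrier of 13.4 kcal/mol for the way back. A second route remains outside this account. Only one of the two paths over the top was calculated.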